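`COC[C@H:9]1[C:2](=O)[CH:1]=[C:5]1c1ccccc1`

A phenyl group on C5 and a methoxymethyl group on C9 are the substituents that stand on the reacting carbons, and the carbonyl oxygen stands on C2, in the reaction as drawn: `COC[C@H:9]1[C:2](=O)[CH:1]=[C:5]1c1ccccc1>>COC/[CH:9]=[C:5](/c1ccccc1)[CH:1]=[C:2]=O`. As drawn, from left to right, this step is an electrocyclic ring opening of a cyclobutenone to a vinylketene.

The reactant `COC[C@H:9]1[C:2](=O)[CH:1]=[C:5]1c1ccccc1` contains a four-membered ring made of carbon atoms alone. Going round this ring, the members are C1, C2, C9 and C5. C2 is the carbonyl carbon and is bonded to C1 and C9. C1 carries one hydrogen and is joined to C5 by the double bond of the ring. C5 carries the phenyl group directly, and its ring neighbours are C1 and C9. C9 is the saturated member of the ring: it carries one hydrogen and the methoxymethyl group, and it is the one stereocentre of the reactant. The ether oxygen of that group is separated from C9 by one methylene carbon. C9 therefore stands next to the carbonyl carbon C2 on one side and next to the phenyl-bearing carbon C5 on the other.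

The product `COC/C=C(\C=C=O)c1ccccc1` is an open chain, and its labelled form is `COC/[CH:9]=[C:5](/c1ccccc1)[CH:1]=[C:2]=O`. To reach it from the reactant, the single bond C2-C9 breaks. That is the one bond lost in the step, and no new connection between atoms appears. The four carbons stay linked in the sequence C2, C1, C5, C9. C2-C1 rises to a double bond, and C2 then has two double bonds, one to oxygen and one to C1: this is the ketene unit at one end of the chain. C5-C9 rises to a double bond. C1-C5 drops to a single bond, and it now joins the ketene unit to the new alkene. The phenyl group remains on C5, which is now an alkene carbon bonded to C1 and C9. The methoxymethyl group remains on C9, which still carries its one hydrogen and is a stereocentre no longer. The carbonyl oxygen remains on C2.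

Energies are electronic, at B3LYP-D3(BJ)/def2-SVP in the gas phase, counted from the minimum at the reactant end of the path; how far a bond has come means the share made of its change in Wiberg bond order between the path's two ends. 27.5 kcal/mol is the barrier, +4.4 kcal/mol the reaction energy. The saddle point has C2-C9 at 2.14 Å (bond order 0.40). There the breaking bond has come 60% of its way; in its class, 632 steps computed alike, the median is 59% and eight of ten lie between 56% and 63%: this step lies inside that span. Of these steps the half with a reaction energy of -1.5 kcal/mol or under has its saddle points at a median of 58%, the other half at 60%: in this class the bonds have come less far at the saddle points of the steps with the lower reaction energies; this step is of the half with the higher reaction energies. Beside two other classes computed alike, from the most downhill on, each with its median reaction energy and the median of how far the bonds have come at its saddle points: 166 steps of the kind an intramolecular Diels-Alder reaction: -36.3 kcal/mol, 35%; 36 steps of the kind a transfer of two hydrogens from an amine borane to an imine: -19.1 kcal/mol, 38%; this step's own class, 632 steps: -1.5 kcal/mol, 59%. On a next step of this step's class allow for 4 points to either side of the class's median: eight of ten or more of its steps lie within that; less far the lower that next step's reaction energy.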